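`c1ccc([N+:8](=[CH2:2])[O-:9])cc1.O=C[CH:1]=[CH2:5]>>O=C[C@H:1]1[CH2:2][N:8](c2ccccc2)[O:9][CH2:5]1`

`c1ccc([N+:8](=[CH2:2])[O-:9])cc1.O=[N+]([O-])[CH:1]=[CH2:5]>>O=[N+]([O-])[C@H:1]1[CH2:2][N:8](c2ccccc2)[O:9][CH2:5]1`

The pair shown is made of two reactions of a single class: from left to right as drawn, a 1,3-dipolar cycloaddition of a nitrone to an alkene each time.

The formyl member and the nitro member share one left-hand molecule, the nitrone `[CH2:2]=[N+:8]([O-:9])c1ccccc1`, in which the methylene carbon C2 is doubly bonded to N8, and N8 carries the phenyl group and O9, with a formal plus charge on N8 and a formal minus charge on O9. Its partner in each member is an alkene with the double bond C1-C5, where C5 is a methylene end: `[CH2:5]=[CH:1]C=O` in the formyl member, `[CH2:5]=[CH:1][N+](=O)[O-]` in the nitro member. The right-hand side of each is a single molecule, `O=C[C@@H:1]1[CH2:5][O:9][N:8](c2ccccc2)[CH2:2]1` for the formyl member and `O=[N+]([O-])[C@@H:1]1[CH2:5][O:9][N:8](c2ccccc2)[CH2:2]1` for the nitro member, built on a five-membered ring that runs C1, C2, N8, O9, C5. Two bonds stand there that the left-hand side does not have: C2-C1 and O9-C5 form. C2-N8 drops to a single bond, C1-C5 drops to a single bond, and N8 and O9 carry no formal charge on the right-hand side. The one group changed is the substituent on C1, a formyl group bound through its carbon in the formyl member and a nitro group bound through its nitrogen in the nitro member. On both sides it sits directly on C1, an atom whose bonds change.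

The four numbers rest on the structures optimised at B3LYP-D3(BJ)/def2-SVP; which member has the lower, that is the more negative, reaction energy is said only for differences above 1.0 kcal/mol; the reaction energies compared are electronic ones, for the gas phase; for both members the reaction energy is taken between the separate, relaxed molecules of the two sides, right-hand side less left-hand side. The formyl member has a reaction energy of -32.6 kcal/mol at B3LYP-D3(BJ)/def2-SVP, the nitro member one of -37.2 kcal/mol: a difference of 4.6 kcal/mol, and the nitro member lies lower. At ωB97M-V/def2-TZVP, -35.9 kcal/mol is computed as the reaction energy of the formyl member, -39.4 kcal/mol as that of the nitro member; the nitro member's reaction energy is the lower of the two, by 3.5 kcal/mol. The difference, the nitro member's reaction energy less the formyl member's, is itself a reaction energy: that of a formal exchange, the nitro member's reaction run forwards and the formyl member's run backwards. The shifts from B3LYP-D3(BJ)/def2-SVP to ωB97M-V/def2-TZVP are -3.3 kcal/mol (the formyl member) and -2.2 kcal/mol (the nitro member); the difference between the two changes by 1.1 kcal/mol, from -4.6 kcal/mol to -3.5 kcal/mol. In this class, where 278 pairs of 342 reactions are counted, 0.8 kcal/mol is the median size of a difference's change, 3.6 kcal/mol that of a reaction energy's shift; in eight pairs out of ten the change is 1.7 kcal/mol or less; 191 pairs can be ranked at B3LYP-D3(BJ)/def2-SVP, and at ωB97M-V/def2-TZVP the ranking is unchanged in 161, reversed in 1 and lost, as too close, in 29; this pair was itself counted. For a pair of the class that was not counted, no correction is applied: the difference at B3LYP-D3(BJ)/def2-SVP is taken over at ωB97M-V/def2-TZVP, and eight times out of ten that misses by 1.7 kcal/mol or less; the ranking is kept in 161 of 191 ranked pairs; the 0.8 kcal/mol of a difference compares with 3.6 kcal/mol for a reaction energy on its own: at least double; whether either level is right in itself, these counts do not say. Held against that rule, this pair's difference changes by 1.1 kcal/mol, within the rule's 1.7 kcal/mol; and the nitro member keeps the lower reaction energy from B3LYP-D3(BJ)/def2-SVP to ωB97M-V/def2-TZVP.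

How often such an estimate holds was counted on some computed cases of the class; for further cases it may hold less often.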